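`C/[CH:8]=[CH:2]/[CH:3]=[CH2:4].c1coc([CH:5]=[O:1])n1`

The bonds to make are C4-C5 and C8-O1, and you read them off this reaction: `C/[CH:8]=[CH:2]/[CH:3]=[CH2:4].c1coc([CH:5]=[O:1])n1>>C[C@H:8]1[CH:2]=[CH:3][CH2:4][C@@H:5](c2ncco2)[O:1]1`. What has to give way? Nothing is severed outright, but C5-O1, C4-C3 and C2-C8 each drop to a single bond, and C3-C2 rises to a double bond. Now count the new ring in the product: O1, C8, C2, C3, C4 and C5, six atoms, with a methyl group on C8. The step drawn here, read from left to right, is a hetero-Diels-Alder reaction of a diene with a heterodienophile.

At the saddle point the reacting atoms form a ring of six, and the shape is endo. That saddle point and the minima on both sides were optimised at B3LYP-D3(BJ)/def2-SVP, and every other level you meet today is a single point on those geometries. So what is still open? How high is the barrier at each level, and in which direction does each level shift it?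

The setting, unless another is named: electronic energy, B3LYP-D3(BJ)/def2-SVP, the gas phase, with a barrier measured from the separated molecules. What happens when you change only the basis set? Set against B3LYP-D3(BJ)/def2-SVP, B3LYP-D3(BJ)/def2-TZVP//B3LYP-D3(BJ)/def2-SVP raises the barrier, counted from the separated molecules, by 3.6 kcal/mol; both barriers are in electronic energy in the gas phase. And with a second functional on the original basis set? Set against B3LYP-D3(BJ)/def2-SVP, PBE0-D3(BJ)/def2-SVP//B3LYP-D3(BJ)/def2-SVP lowers the barrier, counted from the separated molecules, by 2.4 kcal/mol; both barriers are in electronic energy in the gas phase. A third functional, again on that basis set? Set against B3LYP-D3(BJ)/def2-SVP, ωB97X-D/def2-SVP//B3LYP-D3(BJ)/def2-SVP raises the barrier, counted from the separated molecules, by 2.8 kcal/mol; both barriers are in electronic energy in the gas phase.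

Now for the barriers themselves, with the geometry's own level at the head and the others in the same order. On the geometries optimised at B3LYP-D3(BJ)/def2-SVP, the saddle point's and those of the minima on both sides, the barrier in electronic energy above the separated molecules in the gas phase comes to 15.2 kcal/mol at B3LYP-D3(BJ)/def2-SVP, 18.8 kcal/mol at B3LYP-D3(BJ)/def2-TZVP, 12.8 kcal/mol at PBE0-D3(BJ)/def2-SVP and 18.0 kcal/mol at ωB97X-D/def2-SVP.

What about the energy of the whole step, from the two separate molecules to the product? Begin at the geometry's own level, where the calculation has a reaction energy of -26.0 kcal/mol at B3LYP-D3(BJ)/def2-SVP in the gas phase, in electronic energy, between the separate, relaxed molecules of the two sides. With the other basis set you find a reaction energy of -19.6 kcal/mol at B3LYP-D3(BJ)/def2-TZVP//B3LYP-D3(BJ)/def2-SVP in the gas phase, in electronic energy, between the separate, relaxed molecules of the two sides. The second functional gives you a reaction energy of -34.7 kcal/mol at PBE0-D3(BJ)/def2-SVP//B3LYP-D3(BJ)/def2-SVP in the gas phase, in electronic energy, between the separate, relaxed molecules of the two sides. For the third functional, you have a reaction energy of -32.6 kcal/mol at ωB97X-D/def2-SVP//B3LYP-D3(BJ)/def2-SVP in the gas phase, in electronic energy, between the separate, relaxed molecules of the two sides. Outside that comparison, ωB97M-V/def2-TZVP, which benchmarks usually find more accurate, gives this step a barrier of 19.2 kcal/mol and a reaction energy of -29.5 kcal/mol on the same geometries.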